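`C[N:6]([SiH3:2])[C:4](c1cccc([N+](=O)[O-])c1)=[O:1]`

I start with the bonds. Si2-O1 has to form and Si2-N6 has to break. I commit to that list: one bond forms at Si2 and one breaks at Si2. Here is the reaction as drawn: `C[N:6]([SiH3:2])[C:4](c1cccc([N+](=O)[O-])c1)=[O:1]>>C/[N:6]=[C:4](\c1cccc([N+](=O)[O-])c1)[O:1][SiH3:2]`. As drawn, from left to right, this step is a 1,3-shift of a silyl group from nitrogen to oxygen.

I read the left side atom by atom. N6 carries a methyl group, the silyl group through Si2, and C4. C4 carries N6, the oxygen O1 through a double bond, and a benzene ring. That ring bears a nitro group in the meta position to C4. Si2 bears three hydrogens on both sides. On the right side Si2 is bonded to O1, and N6 has lost it. N6 keeps its methyl group and C4 keeps its ring. N6 and O1 are both joined to C4, so the silyl group moves from one neighbour of C4 to the other. The drawing changes at C4 as well. N6-C4 rises to a double bond. C4-O1 drops to a single bond. Formal charges sit only in the nitro group, on its nitrogen and one of its oxygens, and they stay the same on both sides.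

I need a common footing for every number that comes. What follows is electronic energy at B3LYP-D3(BJ)/def2-SVP in the gas phase wherever nothing else is named, with each barrier counted from the minimum at the reactant end of the path. The bond orders are of Wiberg's kind, in the IAO basis.

I take Si2 as the atom to watch, with its bonds to O1 and N6. Where on the way does the transition state lie? The transition state comes at 47% of the stretch of the path in which the bonds change. I hold on to that spot and read Si2-O1 and Si2-N6 there. 47% into the stretch of the path in which the bonds change, the electronic energy at B3LYP-D3(BJ)/def2-SVP in the gas phase stands at 12.4 kcal/mol above the minimum at the reactant end of the path; Si2-O1 is 1.92 Å long (bond order 0.46), Si2-N6 is 2.02 Å long (0.46). How far have the bond changes come by that spot? Judged by how far the bond changes have come at the transition state, 53% on average (under 40% early, over 60% late), the transition state is central; the per cent of the stretch says where it lies on the way, which is another measure.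

Now the energy. How high is the barrier of this step? The calculation gives a barrier in electronic energy above the minimum at the reactant end of the path at B3LYP-D3(BJ)/def2-SVP in the gas phase that comes to 12.4 kcal/mol. Computed beside it is a barrier in electronic energy above the minimum at the reactant end of the path at ωB97M-V/def2-TZVP//B3LYP-D3(BJ)/def2-SVP in the gas phase that comes to 10.7 kcal/mol. The path runs in one stage.

I go on along the path and stay with Si2, O1 and N6. 99% into the stretch of the path in which the bonds change, the electronic energy at B3LYP-D3(BJ)/def2-SVP in the gas phase stands at 6.0 kcal/mol above the minimum at the reactant end of the path; Si2-O1 is 1.74 Å long (bond order 0.70), Si2-N6 is 2.55 Å long (0.13). Across the whole step, the calculation has a 4.8 kcal/mol reaction energy in electronic energy between the minima at the two ends of the path at B3LYP-D3(BJ)/def2-SVP in the gas phase.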